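`[Rh+2:2]<-1<-2<-3<-4(<-[n:4]5c6cccc(c6c(NN6C(=O)[C@@H](CC6=O)C)nc5-c5scc[cH:5]5)OC)([O:1]C(C)=[O:6])<-[cH]5[cH]4[cH]3[cH]1[cH-]25`

Our organic partner is a quinazoline with a thiophene ring on the carbon next to N4, and it sits on the metal through N4 itself. A methoxy group and a methyl-bearing succinimide ring, hung on a nitrogen-nitrogen link, stay on the far side of the quinazoline. Let us put the step on the board: `[Rh+2:2]<-1<-2<-3<-4(<-[n:4]5c6cccc(c6c(NN6C(=O)[C@@H](CC6=O)C)nc5-c5scc[cH:5]5)OC)([O:1]C(C)=[O:6])<-[cH]5[cH]4[cH]3[cH]1[cH-]25>>[Rh+2:2]1<-2<-3<-4<-5(<-[O:1]=C([OH:6])C)(<-[cH-]6[cH]2[cH]3[cH]5[cH]46)<-[n:4]2c(nc(c3c(cccc23)OC)NN2C(=O)[C@H](C)CC2=O)-c2[c:5]1ccs2` Both geometries and energies were computed with a neural network potential named OrbMol v2. Arrows mark atoms through which ligands lend electrons to the metal, and arrows from neighbouring carbons stand together for one side-on hold. In the starting complex Rh2 carries cyclopentadienyl and acetate. The acetate holds through O1, and its carbonyl oxygen O6 hangs free. H5 sits on C5, the thiophene carbon beside the one joined to the quinazoline. At the start C5 is within reach of Rh2, a contact that is not drawn. The step is a metalation of an aromatic carbon by rhodium, with the proton passed to a bound carboxylate. By the drawing, Rh2-C5 and H5-O6 form, and C5-H5 breaks. At the end the acid stays on the metal through O1, and a new ring runs through Rh2, N4 and C5. Opening the carboxylate chelate comes before this step and is not in the barrier.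

The forecaster, given a note on the starting form, the drawing and the kind of step, and no number, judged the metal relatively electron-poor and less crowded under a plain ring without methyl groups, and took its positive charge to make it a good electrophile towards C5. It reasoned that N4 already held the metal, that a bond from Rh2 to C5 would complete a favourable chelate ring, and that the existing contact left little reorganisation beyond turning the thiophene into the metal's plane and swinging O6 towards H5. It took the thiophene C5-H5 bond to be fairly acidic and electron-rich, which suited a concerted, ambiphilic transfer through a cyclic arrangement. It weighed against this the stabilisation the start drew from the contact with C5, some of which had to be given up, and settled on a modest barrier. At the saddle point it pictured the new metal-carbon bond as almost formed and C5-H5 substantially stretched, with H5 roughly shared between C5 and O6. For the end it counted a strong metal-aryl bond and a neutral acid held through O1 as gains, limited by ring strain and the loss of the anionic oxygen donor, and it called the step mildly downhill.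

Now we turn to the calculation. The whole holds a single positive charge overall, and the counterion was left out. OrbMol v2 approximates ωB97M-V/def2-TZVPD, and a small network taught at that level on similar steps corrected its electronic energies. The electronic energies contain no zero-point energy, and a hydrogen moves in this step. The scale is gas-phase electronic energy, from the first minimum. The step takes a climb of 4.9 kcal/mol to the saddle point. A single starting conformer stands behind the barrier. The step ends 14.8 kcal/mol below its start, and from there we read a return barrier of 19.7 kcal/mol. On the barrier the forecaster named 12.0 kcal/mol, which is 7.1 kcal/mol too high. The guess of -4.0 kcal/mol for the end minus the start turned out 10.8 kcal/mol too high.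

Let us follow the atoms around the metal. Before the step Rh2-C5 is 2.48 Å, at the transition state 2.19 Å, after the step 2.02 Å. The forecast of 2.17 Å for Rh2-C5 at the transition state came out 0.02 Å too short. At the saddle point Rh2-O1 is 2.07 Å; it is 2.03 Å before the step and 2.14 Å after the step. The angle N4-Rh2-C5 is 78° in the transition state and 79° after the step. We then trace the moving hydrogen. At the saddle point H5-O6 is 1.36 Å, after the step 0.98 Å, and at the saddle point the angle C5-H5-O6 comes to 170°. C5-H5 is 1.09 Å before the step and 1.28 Å at the saddle. On C5-H5 at the saddle the forecaster said 1.36 Å, which is 0.08 Å too long.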